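`C=CC[N+:5](=[CH2:2])[O-:6].FC(F)(F)C(F)(F)[CH:9]=[CH2:8]`

On seeing the two structures, the forecaster thought of a ring closure in one event, with both ends of the three-atom unit C2, N5, O6 reaching across the double bond of the fluorinated alkene. The molecules need names before anything else is said: partner A is `C=CC[N+:5](=[CH2:2])[O-:6]`, which bears C2, N5 and O6, and partner B is `[CH2:8]=[CH:9]C(F)(F)C(F)(F)F`, which bears C8 and C9. As drawn, C2-C9 forms and O6-C8 forms, and the product `C=CCN1C[C@@H](C(F)(F)C(F)(F)F)CO1` holds a ring of five atoms with nitrogen and oxygen side by side.

How high would the barrier be? The forecaster reasoned that the pentafluoroethyl group on C9 pulls the empty orbital of the alkene down in energy. It reasoned that the oxygen is the more nucleophilic end of its molecule and that C8 is the end of the alkene best suited to receive it. The forecaster judged that the endo approach should add something to the cost, but it expected the addition to stay fairly accessible.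

How long would the two new bonds be at the saddle point? The forecaster expected both to be long, and it expected C2-C9 to be the longer of the two. It reasoned that the carbon-carbon bond should trail the oxygen-carbon bond, since C9 carries the fluorinated group.

Where on the path would the saddle point lie? The forecaster expected the ring formation to release much energy, and it concluded that the transition state would be early.

Now the geometry of the optimised saddle point, where the reacting atoms form a ring of five atoms in the endo arrangement. The carbon-carbon contact comes out with a C2-C9 distance of 2.21 Å at the transition state, against a C2-C9 distance of 1.56 Å at the product end of the path. On this length, the blind forecast of 2.30 Å for C2-C9 at the transition state is 0.09 Å longer than the calculated value and counts as a hit.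

The next question is the oxygen end. Here the optimised structure has an O6-C8 distance of 2.02 Å, and the finished ring has an O6-C8 distance of 1.42 Å at the product end of the path. The blind forecast of 2.12 Å for O6-C8 at the transition state is 0.10 Å longer than the calculated value and counts as a hit.

How far have the bonds come in electronic terms? A word on the measures comes before the answer: the charges are IAO charges and the bond orders are of Wiberg's kind, in the IAO basis, at B3LYP-D3(BJ)/def2-SVP. By these measures, C2-C9 has made 37% of its change in bond order at the transition state, and O6-C8 has made 40% of its change in bond order. The motion that carries the system over the saddle point has a single imaginary frequency of 379i cm-1. As for the sequence, along the path O6-C8 and C2-C9 change together, and the path has a single stage. Concerning the position of the saddle point: the blind forecast that the transition state would be early holds: the transition state is early.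

Which way does charge move between the molecules? In the calculation, the gap from the HOMO of partner A to the LUMO of partner B at B3LYP-D3(BJ)/def2-SVP, 5.1 eV, is smaller than the gap from the HOMO of partner B to the LUMO of partner A at B3LYP-D3(BJ)/def2-SVP, 7.7 eV. At the saddle point, partner A has given up 0.07 e of charge at the transition state.

What remains is the energy. The convention is stated once: what follows is electronic energy at ωB97M-V/def2-TZVP on geometries from B3LYP-D3(BJ)/def2-SVP in the gas phase wherever nothing else is named, with each barrier counted from the separated molecules. Bending the two molecules into shape has its price, and the electronic distortion energy of partner A at B3LYP-D3(BJ)/def2-SVP in the gas phase, 14.1 kcal/mol, is larger than that of partner B, 9.5 kcal/mol. Against this cost stands an electronic interaction energy of -21.9 kcal/mol between the two distorted partners at the transition state at B3LYP-D3(BJ)/def2-SVP in the gas phase. On the geometry level itself the climb comes out as a barrier of 1.8 kcal/mol in electronic energy above the separated molecules at B3LYP-D3(BJ)/def2-SVP in the gas phase. The ring closure as a whole has a reaction energy of -36.2 kcal/mol in electronic energy between the separate, relaxed molecules of the two sides at ωB97M-V/def2-TZVP//B3LYP-D3(BJ)/def2-SVP in the gas phase. The refined energies give a barrier of 8.0 kcal/mol in electronic energy above the separated molecules at ωB97M-V/def2-TZVP//B3LYP-D3(BJ)/def2-SVP in the gas phase. For the height of the climb, the blind forecast of 14.5 kcal/mol for the barrier in electronic energy above the separated molecules at ωB97M-V/def2-TZVP//B3LYP-D3(BJ)/def2-SVP in the gas phase lies 6.5 kcal/mol over the calculated value.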